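At the saddle point of this step, how much of the bond to bromine remains, and how much of the new bond to oxygen is there? The reaction as drawn is `N(CC)(CC)c1c(ccc[c:3]1[O-:5])/C=C1/OC(=O)c2c1cc(c(OC)c2)OC.[Br:9][CH2:1]C=C>>O(C)c1c(cc2C(O/C(=C/c3ccc[c:3](c3N(CC)CC)[O:5][CH2:1]C=C)c2c1)=O)OC.[Br-:9]`. The step is a halide displacement at carbon by an aryloxide.

Read the structures before asking for any number. In the substrate, O5 carries the formal negative charge and sits on the ring carbon C3. The ring carbon next to C3 bears the diethylamino group, and the carbon beyond that one bears the side chain carrying the lactone. In the allyl bromide, C1 is a methylene carbon bonded to Br9 and to the vinyl group. One bond forms, O5-C1, and one breaks, C1-Br9. In the product, O5 is bonded to both C3 and C1, and Br9 has left as bromide.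

What has to be known? First, how long is each of these two bonds where it exists in full? The computation returns C1-Br9 at 1.97 Å at the reactant end of the path and an O5-C1 distance of 1.43 Å at the end of the path. And at the saddle point? The computed structure has O5-C1 at 2.12 Å and C1-Br9 at 2.41 Å at the saddle.

What bonding do those distances carry? Charges and Wiberg bond orders stem from GFN2-xTB. In the calculation there is a bond order of 0.28 for O5-C1 at the saddle point and a bond order of 0.49 for C1-Br9. O5 has a second neighbour, C3, and a sceptic asks about that bond too: the same structure has a bond order of 1.32 for C3-O5.

Which partner gives electrons, then? The substrate has given up charge at the saddle point, and the allyl bromide has taken up charge at the transition state.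

Only the height is open now. The source of both geometries and energies is a neural network potential named OrbMol v2. For that number, the scale is gas-phase electronic energy, from the complex of both partners, save where noted. The calculation gives this step a barrier of 11.7 kcal/mol. The barrier rests on one starting conformer. The potential was trained to match ωB97M-V in def2-TZVPD.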